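What stands on the reacting atoms? Here is the reaction as drawn: `c1ccc([C:9]([CH:3]=[C:10]=[O:5])=[O:6])cc1.COC[CH:4]=[O:7]>>COC[C@H:4]1[O:6][C:9](c2ccccc2)=[CH:3][C:10](=[O:5])[O:7]1`. C9 carries the phenyl group and the ketone oxygen O6, and it is joined to C3, which bears one hydrogen. C3 is double-bonded to the ketene carbon C10, which bears O5. In the aldehyde, C4 carries a methoxymethyl group and one hydrogen and is double-bonded to O7. The drawn product has a six-membered ring of C4, O6, C9, C3, C10 and O7. Two bonds form: O6-C4 closes one end of the ring and C10-O7 closes the other. C9-C3 rises to a double bond, O6-C9 drops to a single bond, C3-C10 drops to a single bond and C4-O7 drops to a single bond.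

The step drawn here, read from left to right, is a [4+2] cycloaddition of an alpha-oxoketene with a carbonyl compound to a 1,3-dioxin-4-one.

What should the climb cost? The forecaster reasoned that C10 was strongly electrophilic and that the aldehyde oxygen was the nucleophilic end of its partner. The forecaster thought the aldehyde needed no activation beyond its own polar carbonyl. The forecaster argued that entropy and the loss of ketene linearity had to be paid in the transition structure. And where should the step end? The forecaster reasoned that a ketene turning into a more stable ester-like carbonyl should release energy. The phenyl group was expected to stay conjugated with the new double bond.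

Before any number, the terms must be fixed. Energies are given in electronic energy at ωB97M-V/def2-TZVP//B3LYP-D3(BJ)/def2-SVP in the gas phase, unless something else is named, and a barrier is counted from the separated molecules. The calculation arrives at a 4.1 kcal/mol barrier in electronic energy above the separated molecules at ωB97M-V/def2-TZVP//B3LYP-D3(BJ)/def2-SVP in the gas phase. The blind forecast of 13.0 kcal/mol for the barrier in electronic energy above the separated molecules at ωB97M-V/def2-TZVP//B3LYP-D3(BJ)/def2-SVP in the gas phase came out 8.9 kcal/mol too high.

Is that bare electronic energy the whole answer? With zero-point energy comes a 5.8 kcal/mol barrier in electronic energy with zero-point energy above the separated molecules at ωB97M-V/def2-TZVP//B3LYP-D3(BJ)/def2-SVP in the gas phase. Enthalpy brings a 5.2 kcal/mol barrier in enthalpy above the separated molecules at ωB97M-V/def2-TZVP//B3LYP-D3(BJ)/def2-SVP in the gas phase. What of free energy? The harmonic treatment yields an 18.8 kcal/mol barrier in free energy (harmonic, 1 atm) above the separated molecules at ωB97M-V/def2-TZVP//B3LYP-D3(BJ)/def2-SVP in the gas phase.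

Can the soft vibrations be trusted as harmonic? The treatment of low modes after Grimme places each vibration's entropy between that of a harmonic oscillator and that of a free rotor, closer to the rotor the softer the vibration, while zero-point energy and enthalpy stay harmonic. That treatment yields a 19.6 kcal/mol barrier in free energy (low modes after Grimme, 1 atm) above the separated molecules at ωB97M-V/def2-TZVP//B3LYP-D3(BJ)/def2-SVP in the gas phase.

Does the standard state matter? The molar standard state gives a 16.9 kcal/mol barrier in free energy (harmonic, 1 M) above the separated molecules at ωB97M-V/def2-TZVP//B3LYP-D3(BJ)/def2-SVP in the gas phase. Grimme's treatment on that same standard state gives a 17.7 kcal/mol barrier in free energy (low modes after Grimme, 1 M) above the separated molecules at ωB97M-V/def2-TZVP//B3LYP-D3(BJ)/def2-SVP in the gas phase.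

Where does the step lead? The path shows a reaction energy of -24.5 kcal/mol in electronic energy between the minima at the two ends of the path at ωB97M-V/def2-TZVP//B3LYP-D3(BJ)/def2-SVP in the gas phase. It also shows a reaction energy of -25.0 kcal/mol in electronic energy between the minima at the two ends of the path at B3LYP-D3(BJ)/def2-SVP in the gas phase. The step has a reaction energy of -33.2 kcal/mol in electronic energy between the separate, relaxed molecules of the two sides at ωB97M-V/def2-TZVP//B3LYP-D3(BJ)/def2-SVP in the gas phase. The blind forecast of -27.0 kcal/mol for the reaction energy in electronic energy between the separate, relaxed molecules of the two sides at ωB97M-V/def2-TZVP//B3LYP-D3(BJ)/def2-SVP in the gas phase came out 6.2 kcal/mol too high.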